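Look at the starting ring with me, `C[c:9]1[nH][c:4](=O)[n:6](N)[c:8]1C`. It has five ring atoms. C4 is the carbonyl carbon, and it sits between a ring nitrogen that carries a hydrogen and N6, which carries an amino group. N6 is also bonded to C8, C8 is bonded to C9, and each of these two carbons bears a methyl group. C9 is joined to the hydrogen-bearing nitrogen, which closes the ring.

Now the product, `C[C@@:9]1(/[C:8](C)=[N:6]/N)N[C:4]1=O`. What has happened? C4 is no longer attached to N6. It is attached to C9, so C4, C9 and the hydrogen-bearing nitrogen make a ring of three atoms that keeps the carbonyl group. C8 now hangs outside that ring with its methyl group, and N6 still carries the amino group.

List the changes. N6-C4 breaks. C4-C9 forms. N6-C8 rises to a double bond. C8-C9 drops to a single bond. The four reacting atoms C4, N6, C8 and C9 form a ring of four atoms in the transition state.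

That leaves you with questions the drawings do not settle. Do the break and the new bond go together or one after the other? Where on the path does the top lie? How high is it?

Two conventions and then we walk. For the energies, unless something else is named, an energy here is an electronic energy at B3LYP-D3(BJ)/def2-SVP in the gas phase, and a barrier is counted from the minimum at the reactant end of the path. For the bonds, by bond order is meant the Wiberg bond order in the IAO basis.

Start at the reactant end of the stretch and look at two distances, the one from C4 to N6 and the one from C4 across the ring to C9. The calculation gives the following state of the molecule: at 1% of the stretch of the path in which the bonds change the electronic energy at B3LYP-D3(BJ)/def2-SVP in the gas phase is 23.9 kcal/mol above the minimum at the reactant end of the path, with C4-C9 at 2.30 Å (bond order 0.02), N6-C4 at 1.53 Å (0.96).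

What do you look at next? Keep your eye on the same two distances and on their bond orders, and move toward the middle of the stretch. There, by the calculation, at 49% of that stretch the energy is 78.5 kcal/mol, with C4-C9 at 2.20 Å (bond order 0.13), N6-C4 at 2.19 Å (0.35).

Compare the two sets of values for yourself, bond by bond. Which of the two changes is in front? On the sequence the calculation is clear: along the path C4-C9 lags behind N6-C4.

And where is the top? By the calculation, the transition state lies at 62% of the stretch of the path in which the bonds change.

How high is it? For the path we have just walked the calculation gives an 82.9 kcal/mol barrier in electronic energy above the minimum at the reactant end of the path at B3LYP-D3(BJ)/def2-SVP in the gas phase. On the same geometries, the second calculation gives an 86.6 kcal/mol barrier in electronic energy above the minimum at the reactant end of the path at ωB97M-V/def2-TZVP//B3LYP-D3(BJ)/def2-SVP in the gas phase.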